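What has to be made and broken to get from the left side to the right side of `CC[C:4]#[N+:7][O-:9].COC(=O)[C:2]#[C:8]C(F)(F)F>>CC[c:4]1[n:7][o:9][c:2](C(=O)OC)[c:8]1C(F)(F)F`?

Two bonds have to be made, C4-C8 and O9-C2, and both are new links between the two molecules. The step drawn here, read from left to right, is a 1,3-dipolar cycloaddition of a nitrile oxide to an alkyne.

Let us take the molecules one at a time. The nitrile oxide, `CC[C:4]#[N+:7][O-:9]`, offers three reacting atoms in a row: C4 carries an ethyl group and is triply bonded to N7, N7 bears the positive charge, and O9, singly bonded to N7, bears the negative charge. The alkyne, `COC(=O)[C:2]#[C:8]C(F)(F)F`, has its two reacting atoms in the triple bond C8-C2. C2 carries a methyl ester group, attached through the carbonyl carbon, and C8 carries a trifluoromethyl group.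

Now read the product, `CC[c:4]1[n:7][o:9][c:2](C(=O)OC)[c:8]1C(F)(F)F`. The carbon end of the nitrile oxide is bonded to the alkyne carbon with the trifluoromethyl group, and its oxygen end is bonded to the alkyne carbon with the ester. C4, N7, O9, C2 and C8 make up a five-membered ring in this molecule. C4-N7 drops to a double bond. C8-C2 drops to a double bond as well. None of the drawn bonds breaks outright. N7 and O9 lose their formal charges, and the product carries none.

Every structure stays as optimised in the gas phase; a solvent model changes the energy alone; every barrier is taken from the separated molecules; one level serves throughout, B3LYP-D3(BJ)/def2-SVP, and the energies are electronic. This step's barrier is 3.4 kcal/mol in the gas phase and 4.5 kcal/mol in a conductor-like polarizable continuum model of toluene; the shift with the change of medium is +1.1 kcal/mol. Taking the 285 counted steps of the class together, the median of the shifts is +1.1 kcal/mol, and +0.6 kcal/mol to +1.6 kcal/mol is the span of eight in ten; this step, itself counted, lies within that span. Should a further step of the class come up, the barrier in the gas phase plus 1.1 kcal/mol serves as the estimate of the one in the conductor-like model of toluene, in most cases within 0.5 kcal/mol, the farthest that the span runs from its median; what the margin covers is the shift's spread among the counted steps, not a model's error. For the step at hand, 3.4 kcal/mol plus 1.1 kcal/mol gives 4.5 kcal/mol, the very value computed in the conductor-like model of toluene, to the tenth; with nothing added the gap would be 1.1 kcal/mol.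

How often such an estimate holds was counted on some computed cases of the class; for further cases it may hold less often.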